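Student: My scheme shows a four-membered ring with an oxygen in it turning into an open chain. What happens along the way, and how high is the barrier?

Tutor: Let us start at the reactant end and take the whole reaction as drawn: `Fc1cccc([C@@H:5]2[CH:8]=[CH:4][O:7]2)c1>>Fc1cccc(/[CH:5]=[CH:8]/[CH:4]=[O:7])c1`. The step drawn here, read from left to right, is a four-electron ring opening of a 2H-oxete.

Keep your finger on the labelled drawing, since every label I use refers to it. On the left, four atoms make up the ring: C5, C8, C4 and O7. O7 is bonded to both C5 and C4, and C4 and C8 share a double bond. C8 and C4 each carry one hydrogen. C5 carries one hydrogen and the aryl ring, which has a fluorine meta to C5. The aryl ring and its fluorine carry no labels, and none of their bonds changes.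

On the right, the ring has gone. An open chain runs from the aryl ring through C5, C8 and C4 to O7, which is now the oxygen of an aldehyde. The double bond between C5 and C8 is drawn trans.

Compare the two drawings bond by bond. O7-C5 breaks. O7-C4 rises to a double bond. C8-C5 rises to a double bond. C4-C8 drops to a single bond. The last three stay in place as links and change their order.

Now we can walk the path, and two conventions come with us. For the energies, barriers are counted from the minimum at the reactant end of the path; unless something else is named they are given in electronic energy, in the gas phase, at B3LYP-D3(BJ)/def2-SVP. For the bonds, by bond order is meant the Wiberg bond order in the IAO basis.

Look at the link between O7 and C5. At 4% of the stretch of the path in which the bonds change the electronic energy at B3LYP-D3(BJ)/def2-SVP in the gas phase is 4.9 kcal/mol above the minimum at the reactant end of the path, with O7-C5 at 1.57 Å (bond order 0.85).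

Now for the saddle point. Where does the transition state lie? The transition state comes at 56% of the stretch of the path in which the bonds change.

What kind of transition state is this, going by the bonds? Judged by how far the bond changes have come, the transition state is central.

How high is it? The calculation gives a barrier in electronic energy above the minimum at the reactant end of the path at B3LYP-D3(BJ)/def2-SVP in the gas phase that comes to 17.1 kcal/mol. Beside it stands a barrier in electronic energy above the minimum at the reactant end of the path at ωB97M-V/def2-TZVP//B3LYP-D3(BJ)/def2-SVP in the gas phase that comes to 21.4 kcal/mol.

How many stages does the path have? The path has a single stage.

And where does the breaking bond reach the midpoint of its change? O7-C5 reaches half of its change at 58% of the stretch of the path in which the bonds change.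

Go back once more to O7 and C5. At 93% of the stretch of the path in which the bonds change the electronic energy at B3LYP-D3(BJ)/def2-SVP in the gas phase is 6.2 kcal/mol above the minimum at the reactant end of the path, with O7-C5 at 2.24 Å (bond order 0.14).

At 93% of that stretch the path is not yet at its end: the energy there lies 39.2 kcal/mol above the minimum at the product end of the path.

For the step as a whole, the calculation finds a reaction energy of -33.0 kcal/mol in electronic energy between the minima at the two ends of the path at B3LYP-D3(BJ)/def2-SVP in the gas phase.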